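In the step `N/[C:5](O)=[C:1](\N)[CH:4]=[CH2:6]>>N[C@@:5]1(O)[CH2:6][CH:4]=[C:1]1N`, two groups sit on C5, an amino group and a hydroxyl group, one amino group sits on the neighbouring C1, and C4 and C6 carry hydrogen alone, one atom on C4 and two on C6.

What changes in this step is this: a carbon-carbon bond forms, a carbon-carbon single bond becomes a double bond and two carbon-carbon double bonds become single bonds; the class of this step holds steps that start from one molecule, taken from a public data set and computed anew, that share one pattern of such changes with it. Of a structure only the changing bonds, and which of them have an atom in common, decide on membership; 10 non-hydrogen atoms is the largest member's size.

The reactant is an open chain of four carbon atoms, a conjugated diene with the double bonds C5-C1 and C4-C6 joined by the single bond C1-C4. The two ends of this chain are C5, which bears its two groups, and C6, a methylene end. Between these ends, C5-C6 forms. In the same step C5-C1 drops to a single bond, C4-C6 drops to a single bond, and C1-C4 rises to a double bond. At the saddle point the reacting atoms C1, C4, C5 and C6 form a ring of four atoms. The product `N[C:1]1=[CH:4][CH2:6][C@@:5]1(N)O` is a cyclobutene, and its new ring of four carbon atoms holds the new double bond C1-C4, with the amino group of C1 and the one hydrogen of C4 on that double bond. C5 is now a saturated ring carbon bearing the amino and hydroxyl groups, a stereocentre drawn in one configuration, and C6 is a ring methylene.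

The two barriers told here count from the minimum at the reactant end of the path; in this class one molecule passes through the saddle point; all at B3LYP-D3(BJ)/def2-SVP in the gas phase, the geometries and harmonic frequencies too. The zero-point energy is the vibrational energy left at absolute zero; the saddle point's share less the starting point's is added to the electronic barrier. In electronic energy the barrier is 40.5 kcal/mol, with zero-point energy 39.2 kcal/mol: this step's correction comes to -1.3 kcal/mol. Four in five of 344 counted steps of the class show a correction from -1.8 kcal/mol to -0.8 kcal/mol, median -1.3 kcal/mol; this step's correction lies inside that range. Taking 1.3 kcal/mol off the electronic barrier of each of these steps gave the one with zero-point energy to within 0.5 kcal/mol in at least four cases in five: the margin to keep. Checked on this step itself: 39.2 kcal/mol from the rule, 39.2 kcal/mol from the calculation, a distance of 0.0 kcal/mol, inside the margin.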